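`Fc1ccccc1[C:3]#[N+:8][S-:7].C[C:1]#[C:4]C=O`

Start with the two bonds that have to be made, C3-C4 and S7-C1, and look for them in the reaction as drawn: `Fc1ccccc1[C:3]#[N+:8][S-:7].C[C:1]#[C:4]C=O>>C[c:1]1[s:7][n:8][c:3](-c2ccccc2F)[c:4]1C=O`. As drawn, from left to right, this step is a 1,3-dipolar cycloaddition of a nitrile sulfide to an alkyne.

What do you have on the left? One molecule is the nitrile sulfide `Fc1ccccc1[C:3]#[N+:8][S-:7]`. Its reacting atoms are linked in the line C3, N8, S7, with a triple bond C3-N8, a formal positive charge on N8 and a formal negative charge on S7. C3 carries a phenyl ring, and that ring has a fluorine on the carbon next to its point of attachment. The other molecule is the alkyne `C[C:1]#[C:4]C=O`. Its triple bond is C4-C1; C1 carries a methyl group and C4 carries an aldehyde group.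

And on the right? You have one molecule, the isothiazole `C[c:1]1[s:7][n:8][c:3](-c2ccccc2F)[c:4]1C=O`, with a five-membered ring made up of C1, S7, N8, C3 and C4. Which bond is gone altogether? None is: the step as drawn has two new bonds and no lost one. What becomes of the two triple bonds? C3-N8 and C4-C1 are both drawn as bonds of the ring on the product side, and N8 and S7 carry no formal charge there. Now look at which ends meet. The new bond C3-C4 joins the carbon with the phenyl ring to the carbon with the aldehyde group, and the new bond S7-C1 joins the sulfur to the carbon with the methyl group.

Each reaction energy is taken between the separate, relaxed molecules of the two sides; electronic energies in the gas phase are used throughout; both levels are run on one set of geometries, from B3LYP-D3(BJ)/def2-SVP. The reaction energy of this step is -71.9 kcal/mol at B3LYP/def2-SVP, -81.8 kcal/mol at B3LYP-D3(BJ)/def2-SVP: a shift of -9.9 kcal/mol. In this class, with 396 steps counted, the median shift is -8.8 kcal/mol and eight of ten fall between -10.6 kcal/mol and -7.0 kcal/mol; this step, one of those counted, lies inside that span. With a further step of this class in hand, the reaction energy at B3LYP-D3(BJ)/def2-SVP is estimated as the one at B3LYP/def2-SVP less 8.8 kcal/mol, with a margin of 1.8 kcal/mol, that span's farthest reach from its median; that margin is on the change of level alone. On this step: -71.9 kcal/mol less 8.8 kcal/mol gives -80.7 kcal/mol; at B3LYP-D3(BJ)/def2-SVP the calculation gives -81.8 kcal/mol, a gap of 1.1 kcal/mol, inside the margin.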